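`CO[B:9](OC)[CH2:6]/[CH:5]=[CH:4]/OC(C)C`

The boron atom B9 carries two methoxy groups, and its third bond runs to C6, a methylene carbon. C6 is joined to C5, and C5 is double-bonded to C4, which carries a hydrogen and an isopropoxy group. The step as drawn is `CO[B:9](OC)[CH2:6]/[CH:5]=[CH:4]/OC(C)C>>CO[B:9](OC)[C@@H:4](OC(C)C)[CH:5]=[CH2:6]`. The step drawn here, read from left to right, is a 1,3-borotropic shift of an allylboron compound.

On the right-hand side, boron sits on C4, the carbon that bears the isopropoxy oxygen, and C6 has become the terminal methylene of a vinyl group. B9-C4 forms and B9-C6 breaks. C6-C5 rises to a double bond, and C5-C4 drops to a single bond. The two methoxy groups stay on boron and the isopropoxy group stays on its carbon. Both sides contain the same atoms, so reactant and product are isomers. In the product, C4 bears four different groups: boron, oxygen, hydrogen and the vinyl carbon C5.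

The saddle point between these two structures and the minima on both sides were optimised at B3LYP-D3(BJ)/def2-SVP, and each other level here is a single point on those geometries. What height does that saddle point have above the reactant? How far does that height differ from one level to another? And what energy separates the product from the reactant at each level? The setting, unless another is named: electronic energy, B3LYP-D3(BJ)/def2-SVP, the gas phase, with a barrier measured from the reactant at its lowest located minimum.

Two of the single-point levels share a basis set, and the shifts begin with them. Going from B3LYP-D3(BJ)/def2-SVP to B3LYP/6-31G(d)//B3LYP-D3(BJ)/def2-SVP, in electronic energy in the gas phase, raises the barrier, counted from the reactant at its lowest located minimum, by 3.9 kcal/mol. For the other level on that basis set, going from B3LYP-D3(BJ)/def2-SVP to M06-2X/6-31G(d)//B3LYP-D3(BJ)/def2-SVP, in electronic energy in the gas phase, lowers the barrier, counted from the reactant at its lowest located minimum, by 3.3 kcal/mol. For the remaining level, with its own functional and basis set, going from B3LYP-D3(BJ)/def2-SVP to ωB97X-D/6-311+G(d,p)//B3LYP-D3(BJ)/def2-SVP, in electronic energy in the gas phase, moves the barrier, counted from the reactant at its lowest located minimum, by 0.4 kcal/mol: the two values count as about the same.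

Now the barriers themselves, in the same order of levels. With the saddle point and the minima on both sides kept as optimised at B3LYP-D3(BJ)/def2-SVP, the barrier in electronic energy above the reactant at its lowest located minimum in the gas phase comes to 43.0 kcal/mol at B3LYP-D3(BJ)/def2-SVP, 46.9 kcal/mol at B3LYP/6-31G(d), 39.7 kcal/mol at M06-2X/6-31G(d) and 43.4 kcal/mol at ωB97X-D/6-311+G(d,p).

The product end of the path remains, with the two minima kept as optimised. The geometry's own level assigns the step a reaction energy of 6.3 kcal/mol at B3LYP-D3(BJ)/def2-SVP in the gas phase, in electronic energy, between the reactant and the product, each at its lowest located minimum. The single point that opened the shifts gives a reaction energy of 9.0 kcal/mol at B3LYP/6-31G(d)//B3LYP-D3(BJ)/def2-SVP in the gas phase, in electronic energy, between the reactant and the product, each at its lowest located minimum. The next level in the order gives a reaction energy of 6.5 kcal/mol at M06-2X/6-31G(d)//B3LYP-D3(BJ)/def2-SVP in the gas phase, in electronic energy, between the reactant and the product, each at its lowest located minimum. The last of them gives a reaction energy of 7.1 kcal/mol at ωB97X-D/6-311+G(d,p)//B3LYP-D3(BJ)/def2-SVP in the gas phase, in electronic energy, between the reactant and the product, each at its lowest located minimum.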